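Start with the groups you can read off the drawing, on and next to the reacting atoms: `N#C[C:10]1=[C:2](C#N)[C@@:9]2(c3ccncc3)[CH:5]=[CH:11][C@@H:7]1[CH2:4][CH2:8]2>>N#C[c:10]1[c:2](C#N)[c:9](-c2ccncc2)[cH:5][cH:11][cH:7]1.[CH2:4]=[CH2:8]`. As drawn, from left to right, this step is a retro-Diels-Alder loss of an alkene from a bicyclooctadiene to an arene.

What sits where in the reactant? C9 and C7 are the two bridgeheads, and three bridges of two carbons each join them: C2 and C10, C5 and C11, C8 and C4. C9 is a quaternary carbon: it carries a pyridine ring, bound through the ring carbon opposite the nitrogen, and it is bonded to C2, C5 and C8. C7 carries one hydrogen and is bonded to C10, C11 and C4. C2 and C10 each bear a cyano group, and the double bond between them stands directly next to both bridgeheads. C5 and C11 carry one hydrogen each on the second double bond. C4 and C8 are methylene carbons, joined to each other by a single bond.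

Which bonds change? Two bonds break: C9-C8 and C7-C4. These are the bonds that tie the saturated bridge to the bridgeheads. C4-C8 rises to a double bond, and that bridge becomes ethene, with its four hydrogens and nothing else on it. And at the bridgeheads? C9-C2, C9-C5, C10-C7 and C7-C11 each gain double-bond character. C2-C10 and C11-C5, drawn as double bonds in the reactant, become ring bonds of the arene.

What is new in the product? The carbons C9, C2, C10, C7, C11 and C5 make up a benzene ring, with the two cyano groups on C2 and C10, the pyridine ring on C9, and hydrogens on C5, C11 and C7.

Both barriers count from the reactant at its lowest located minimum, at B3LYP-D3(BJ)/def2-SVP in the gas phase, with geometries and harmonic frequencies of that level; in this class one molecule passes through the saddle point. Zero-point energy is what a molecule's vibrations keep at absolute zero; a barrier takes in its change from starting point to saddle point. 28.4 kcal/mol in electronic energy, 25.8 kcal/mol with zero-point energy: a correction of -2.6 kcal/mol. Over 113 counted reactions of the class: a median of -2.7 kcal/mol, -3.0 kcal/mol to -2.5 kcal/mol for four in five. Taking 2.7 kcal/mol off the electronic barrier of each of these reactions gave the one with zero-point energy to within 0.3 kcal/mol in at least four cases in five: the margin to keep. Here: 28.4 kcal/mol less 2.7 kcal/mol leaves 25.7 kcal/mol, against 25.8 kcal/mol computed: 0.1 kcal/mol apart, inside the margin.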